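`C[C:3](=O)[NH2:1].N/[N:7]=[CH:4]\N`

N1-C4 and C3-N7 are the two bonds that have to be made, and C3-N1 is the bond that has to be broken, in the reaction `C[C:3](=O)[NH2:1].N/[N:7]=[CH:4]\N>>C[C:3](=O)[N:7](N)[CH:4](N)[NH2:1]`. Its class: steps of two public data sets, computed anew, in which bonds between the same elements form, break and change their order in the same pattern. One reactant, `C[C:3]([NH2:1])=O`, is acetamide: its carbonyl carbon C3 bears a methyl group, a doubly bonded oxygen and the amide nitrogen N1, which carries two hydrogens. The other reactant, `N/[CH:4]=[N:7]\N`, is an open chain of four heavy atoms: an amino nitrogen, then N7, then C4, then a second amino nitrogen. N7 is doubly bonded to C4 and singly bonded to its amino group, and C4 bears one hydrogen and the other amino group. Neither reactant contains a ring, and neither carries a formal charge.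

The four reacting atoms are therefore the carbon and nitrogen of the amide link, C3 and N1, and the carbon and nitrogen of the double bond, C4 and N7. In this one step C3-N1 breaks, N1-C4 forms, C3-N7 forms, and C4-N7 drops to a single bond. No hydrogen changes its atom as drawn. At the saddle point the reacting atoms form a ring of four atoms, in the sequence N1, C3, N7, C4. The product, `C[C:3](=O)[N:7](N)[CH:4](N)[NH2:1]`, is an open chain. Its carbonyl carbon C3 is now bonded to N7, which bears C3, C4 and its amino group and has no hydrogen. C4 now carries four single bonds: to N7, to N1, to its original amino group and to its hydrogen, so it bears two amino groups.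

Geometries from B3LYP-D3(BJ)/def2-SVP; on them electronic energies in the gas phase, barriers from the separated molecules. -1.2 kcal/mol: by so much this step's barrier moves from M06-2X/def2-TZVP, 39.8 kcal/mol, to ωB97M-V/def2-TZVP, 38.6 kcal/mol. Eight of ten of the 106 steps of its class computed alike show a move between -1.7 kcal/mol and 0.0 kcal/mol, with a median of -0.8 kcal/mol: this step lies inside that span. In eight of ten or more of these steps the class's median, added to the barrier at M06-2X/def2-TZVP, gave the barrier at ωB97M-V/def2-TZVP to within 0.9 kcal/mol: on a next step of the class computed alike allow for that much. For this step too the sum came within the allowance: 39.0 kcal/mol, 0.4 kcal/mol from its barrier at ωB97M-V/def2-TZVP; with nothing added the two barriers lie 1.2 kcal/mol apart; this step is one of the 106 steps counted.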